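A carbonyl carbon sitting as a one-atom bridge: the forecaster thought at once of carbon monoxide leaving. I start there too and read the drawing, `N1[C@H:3]2[C:4](=[O:6])[C@@H:5]1[CH:1]=[CH:8]2`. C4 carries O6 and is bonded to C3 and to C5. Those two carbons are also joined through the nitrogen. They are joined again through the two alkene carbons, C8 and C1. So two bonds hold C4 in the frame. C4-C5 breaks. C4-C3 breaks. What remains is a five-membered ring with the nitrogen in it, `c1cc[nH]c1`, next to `[C-]#[O+]`.

Now the forecaster's line of thought. The forecaster reasoned that the compressed bridge would leave both breaking bonds weakened from the start. It reasoned that the ring product and the free carbon monoxide should be very stable, so the step should release a great deal of energy. With that much relief on offer, the forecaster expected an early transition state. The two bonds would need only some stretching before the new pi system could engage with the alkene and the nitrogen lone pair. The forecaster expected the bonds to go almost as one, with a slight difference between them. It thought the nitrogen lone pair might support the two bridgeheads unequally, so it guessed one bond a little longer than the other. The barrier should then be a low one for a loss of carbon monoxide.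

I go to the geometry. I need the starting lengths. The calculation gives C4-C5 at 1.60 Å at the reactant end of the path and C4-C3 at 1.59 Å. Then the saddle point, where the calculation gives C4-C5 at 1.97 Å and C4-C3 at 1.96 Å at the transition state. It has a single imaginary frequency of 475i cm-1. How is that motion shared between the two bonds? In the calculation, of the stretching of the two breaking bonds in the imaginary mode, C4-C5 makes up 50%.

Next question: how far has the bonding changed? A convention comes in here: charges are IAO charges and bond orders are Wiberg bond orders in the IAO basis, at B3LYP-D3(BJ)/def2-SVP. By the calculation, the bond order of C4-C5 at the transition state, 0.49, and that of C4-C3, 0.50, are about the same. As for progress, the two breaking bonds have made 42% of their change in bond order on average at the transition state. The calculation also gives a synchronicity of 0.99 at the transition state. The carbonyl bond is moving as well, and the calculation finds O6-C4 with a bond order of 2.19 at the transition state. In the ring I look at the old alkene bond, for which the calculation gives C8-C1 with a bond order of 1.55. Over the whole course, the path has a single stage.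

Now the energies. One more convention: unless something else is named, an energy here is an electronic energy at ωB97M-V/def2-TZVP on geometries from B3LYP-D3(BJ)/def2-SVP in the gas phase, and a barrier is counted from the minimum at the reactant end of the path. How high is the climb? According to the calculation, the same saddle point gives a barrier in electronic energy above the minimum at the reactant end of the path in the gas phase of 11.2 kcal/mol at B3LYP-D3(BJ)/def2-SVP, 10.9 kcal/mol at M06-2X/def2-TZVP and 12.6 kcal/mol at ωB97M-V/def2-TZVP. And the far side of the path? The calculation gives a reaction energy of -47.0 kcal/mol in electronic energy between the minima at the two ends of the path at ωB97M-V/def2-TZVP//B3LYP-D3(BJ)/def2-SVP in the gas phase.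

I take the guesses one at a time. On the height: the blind forecast of 10.0 kcal/mol for the barrier in electronic energy above the minimum at the reactant end of the path at ωB97M-V/def2-TZVP//B3LYP-D3(BJ)/def2-SVP in the gas phase came out 2.6 kcal/mol too low. On where the saddle point lies: the blind forecast that the transition state would be early does not hold: the saddle point is central. On one breaking bond: the blind forecast of 1.92 Å for C4-C5 at the transition state came out 0.05 Å too short, which counts as a hit. On the other: the forecast of 1.98 Å for C4-C3 came out 0.02 Å too long, which counts as a hit.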